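`Fc1ccccc1[C:6]#[N+:9][S-:1].CC(C)(C)[C:5]#[CH:8]`

A fluorinated phenyl ring sits on C6 of `Fc1ccccc1[C:6]#[N+:9][S-:1]`: the ring is joined to C6 through one of its carbons, and the fluorine stands on the ring carbon adjacent to that one. C6 carries a triple bond to N9, N9 bears the formal positive charge, and S1, at the end of the chain, bears the formal negative charge. This molecule is a nitrile sulfide, and N9 and S1 carry no substituent of their own. The other reactant, `CC(C)(C)[C:5]#[CH:8]`, is a terminal alkyne: a tert-butyl group sits on C5, one hydrogen sits on C8, and a triple bond joins C5 and C8.

In the reaction, C6-C8 forms between the carbon that bears the fluorinated phenyl ring and the carbon that bears the hydrogen, and S1-C5 forms between the sulfur end of the chain and the carbon that bears the tert-butyl group. As drawn, no bond is lost outright. C6-N9 and C8-C5, triple bonds in the reactants, remain as bonds of the new ring.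

The product is the isothiazole `CC(C)(C)[c:5]1[s:1][n:9][c:6](-c2ccccc2F)[cH:8]1`. Its five-atom ring holds one sulfur, one nitrogen and three carbons. Read round the ring, the atoms run S1, N9, C6, C8, C5 and back to S1. The fluorinated phenyl ring stays on C6, outside the new ring, with its fluorine in the same place, and C6 now stands between N9 and C8. The tert-butyl group stays on C5, which stands between S1 and C8. The hydrogen stays on C8, the ring carbon between the two substituted carbons.

This reaction's class has a card, which rests on 41 reactions of our own computing; each is, as drawn, a 1,3-dipolar cycloaddition of a nitrile sulfide to an alkyne, and has a path that joins its two ends; all of them are computed here along the path that bonds the substituted carbon of the alkyne to the sulfur end of the dipole, and pair a nitrile sulfide with a terminal alkyne; of this reaction the same holds, and the card was counted without it. A barrier counts from the separated molecules; all energies are electronic, at ωB97M-V/def2-TZVP//B3LYP-D3(BJ)/def2-SVP in the gas phase. The card's median barrier, 8.4 kcal/mol, serves as the estimate for this reaction; eight of ten of the card's barriers lie between 5.6 kcal/mol and 11.5 kcal/mol. As an estimate for a member left out, the median of the others has a mean absolute error of 1.9 kcal/mol; for 44% of the members it lies within two kcal/mol. Calculated, this reaction's barrier is 11.2 kcal/mol. This barrier lies inside the span in which eight of ten of the card's barriers lie. The estimate missed by 2.8 kcal/mol, too low; that is larger than the card's mean error of 1.9 kcal/mol. At the saddle point, C6-C8: between 2.16 Å and 2.36 Å in eight of ten of the card's reactions, 2.24 Å in their median, which is the estimate, 2.24 Å in the calculation, 0.00 Å apart; S1-C5: between 2.71 Å and 3.32 Å in eight of ten of the card's reactions, 2.85 Å in their median, which is the estimate, 2.91 Å in the calculation, 0.06 Å apart. Of the two forming bonds, estimate and calculation have the same one as the longer: S1-C5. The saddle point is early, judged by how far the bond changes have come.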